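`C[C:6](=[CH:7][CH-:8][N+:10](C1CCC1)=[CH2:2])[CH3:3]`

How do the new bond H3-C2 and the lost bond H3-C3 turn the left side of `C[C:6](=[CH:7][CH-:8][N+:10](C1CCC1)=[CH2:2])[CH3:3]>>C[C:6](/[CH:7]=[CH:8]\[N:10](C1CCC1)[CH3:2])=[CH2:3]` into its right side?

The step drawn here, read from left to right, is a [1,6] shift of hydrogen from a methyl group, cis to the dipole on the far carbon of the vinyl group, to the methylene end of a vinyl azomethine ylide, giving an N-methyl-1-aminodiene.

On the left stands the vinyl azomethine ylide. N10 carries the formal positive charge and is drawn double to the methylene carbon C2 and single to C8, which carries the formal negative charge and one hydrogen. N10 also bears a cyclobutyl group, a four-membered ring. C8 is joined to C7, and C7 is drawn double to C6, which bears two methyl groups, one of them C3 with H3 among its three hydrogens. On the right stands the uncharged aminodiene. H3 passes from C3 to C2, and C2 is now a methyl group on N10. C3 is now a terminal methylene carbon on C6. N10-C2 drops to a single bond and C7-C8 rises to a double bond, with N10 and C6 drawn cis across it. C6-C7 drops to a single bond and C3-C6 rises to a double bond. The two drawn charges are gone.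

The comparison is of electronic energies in the gas phase; the two levels differ in how the energy is computed, not in the structures: the geometries are those of B3LYP-D3(BJ)/def2-SVP; each reaction energy is taken between the reactant and the product, each at its lowest located minimum. For this step the calculation gives a reaction energy of -18.9 kcal/mol at B3LYP-D3(BJ)/def2-SVP and of -23.7 kcal/mol at ωB97M-V/def2-TZVP, a shift of -4.8 kcal/mol. Within the class, over 127 counted steps, the same change of level shifts the reaction energy by -4.5 kcal/mol in the median, by -5.7 kcal/mol to -3.3 kcal/mol in eight of ten; this step, one of those counted, lies inside that span. On a further step of the class, the estimate of the reaction energy at ωB97M-V/def2-TZVP is the value at B3LYP-D3(BJ)/def2-SVP less 4.5 kcal/mol, with a margin of 1.2 kcal/mol, as far as that span reaches from the median; the margin is on the shift between the two levels alone, not on how accurate either level is. For this step the rule yields -18.9 kcal/mol less 4.5 kcal/mol, that is -23.4 kcal/mol, against -23.7 kcal/mol at ωB97M-V/def2-TZVP, a gap of 0.3 kcal/mol, inside the margin; taken over unchanged, the value at B3LYP-D3(BJ)/def2-SVP would lie 4.8 kcal/mol from the one at ωB97M-V/def2-TZVP.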